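Structures come before anything else. The step as drawn is `CC[C:7](=O)[O:5]/[CH:4]=[CH:1]\[C:9](C)=[O:8]>>CC[C:7](=O)[O:8]/[C:9](C)=[CH:1]\[CH:4]=[O:5]`. On the left, C7 carries an ethyl group and a doubly bonded oxygen, and it sits on O5. O5 sits on C4, a carbon with one hydrogen. C4 is double-bonded to C1, which also has one hydrogen. C1 is joined to C9. C9 carries a methyl group and the doubly bonded O8. On the right, C7 sits on O8, and O5 ends the chain as an aldehyde oxygen. So O8-C7 forms and O5-C7 breaks. I walk along the chain for the rest. C9-C1 rises to a double bond. C4-O5 rises to a double bond. O8-C9 drops to a single bond. C1-C4 drops to a single bond.

The step drawn here, read from left to right, is a 1,5-shift of an acyl group between the two oxygens of an enol ester of a 1,3-dicarbonyl compound.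

Now I write down what is open. How high is the barrier of this step? From which point do I count it? Does its value stay put when I change the level on the same geometries? Does a surrounding medium move it? Where does the step end in energy?

I need an energy now, and I fix the convention. Unless something else is named, an energy here is an electronic energy at ωB97M-V/def2-TZVP on geometries from B3LYP-D3(BJ)/def2-SVP in the gas phase, and a barrier is counted from the reactant at its lowest located minimum. The optimised saddle point carries a barrier in electronic energy above the reactant at its lowest located minimum at ωB97M-V/def2-TZVP//B3LYP-D3(BJ)/def2-SVP in the gas phase that comes to 17.6 kcal/mol.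

Next, the starting point. The path has a minimum of its own at the reactant end, and I count from there now. That count yields a barrier in electronic energy above the minimum at the reactant end of the path at ωB97M-V/def2-TZVP//B3LYP-D3(BJ)/def2-SVP in the gas phase that comes to 13.7 kcal/mol.

I keep the geometries and change the level. The barrier in electronic energy above the reactant at its lowest located minimum in the gas phase, always with the saddle point and the minima on both sides as optimised at B3LYP-D3(BJ)/def2-SVP, comes to 15.1 kcal/mol at B3LYP-D3(BJ)/def2-SVP, 18.5 kcal/mol at ωB97X-D/6-311+G(d,p), 18.2 kcal/mol at ωB97X-D/def2-SVP, 19.0 kcal/mol at ωB97X-D/def2-TZVP and 17.6 kcal/mol at ωB97M-V/def2-TZVP.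

I set three of these against the level of the geometries, one at a time. Going from B3LYP-D3(BJ)/def2-SVP to ωB97X-D/def2-SVP//B3LYP-D3(BJ)/def2-SVP, in electronic energy in the gas phase, raises the barrier, counted from the reactant at its lowest located minimum, by 3.1 kcal/mol. I take the next one. Going from B3LYP-D3(BJ)/def2-SVP to ωB97X-D/6-311+G(d,p)//B3LYP-D3(BJ)/def2-SVP, in electronic energy in the gas phase, raises the barrier, counted from the reactant at its lowest located minimum, by 3.4 kcal/mol. One remains. Going from B3LYP-D3(BJ)/def2-SVP to ωB97X-D/def2-TZVP//B3LYP-D3(BJ)/def2-SVP, in electronic energy in the gas phase, raises the barrier, counted from the reactant at its lowest located minimum, by 3.9 kcal/mol.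

The surrounding medium comes last, two media with two models each. I begin with the first medium. Going from the gas phase to a conductor-like polarizable continuum model of acetonitrile at B3LYP-D3(BJ)/def2-SVP, in electronic energy, raises the barrier, counted from the reactant at its lowest located minimum, by 1.4 kcal/mol. I switch the model. Going from the gas phase to the SMD (solvation model based on density) continuum model of acetonitrile at B3LYP-D3(BJ)/def2-SVP, in electronic energy, moves the barrier, counted from the reactant at its lowest located minimum, by 0.8 kcal/mol, which counts as about the same.

I turn to the second medium. Going from the gas phase to a conductor-like polarizable continuum model of toluene at B3LYP-D3(BJ)/def2-SVP, in electronic energy, moves the barrier, counted from the reactant at its lowest located minimum, by 0.8 kcal/mol, which counts as about the same. I switch the model once again. Going from the gas phase to the SMD (solvation model based on density) continuum model of toluene at B3LYP-D3(BJ)/def2-SVP, in electronic energy, moves the barrier, counted from the reactant at its lowest located minimum, by 0.4 kcal/mol, which counts as about the same.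

That leaves the end of the step, with the acyl group on O8.

The calculation gives a -1.5 kcal/mol reaction energy in electronic energy between the minima at the two ends of the path at B3LYP-D3(BJ)/def2-SVP in the gas phase. It also gives a -0.9 kcal/mol reaction energy in electronic energy between the minima at the two ends of the path at ωB97M-V/def2-TZVP//B3LYP-D3(BJ)/def2-SVP in the gas phase.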